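We start with what stands on the board, `c1ccc(O[C:4]([CH2:2][CH2:3][CH:9]=[CH2:5])=[CH2:1])cc1`. Reading along the chain, we have six carbons in a row: C1, C4, C2, C3, C9, C5. C1 is a methylene end, double-bonded to C4. C4 carries a phenoxy group through its oxygen, and that group is the one substituent on the chain. C2 and C3 are two methylene groups joined by a single bond. C3 is attached to C9, a carbon with one hydrogen, and C9 is double-bonded to the terminal methylene C5. We have a double bond at each end of the chain, and the phenoxy oxygen sits directly on one of the inner alkene carbons.

Now we push the arrows around the six atoms: `c1ccc(O[C:4]([CH2:2][CH2:3][CH:9]=[CH2:5])=[CH2:1])cc1>>c1ccc(O[C:4](=[CH2:2])[CH2:1][CH2:5][CH:9]=[CH2:3])cc1`. C5-C1 forms and C3-C2 breaks. C9-C3 rises to a double bond and C2-C4 rises to a double bond, while C5-C9 drops to a single bond and C4-C1 drops to a single bond. What we get, `C=CCCC(=C)Oc1ccccc1`, is the molecule we began with, the phenoxy group on C4 and its double bond now to C2.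

Where, then, is the fork? The bonds are the same on both routes, and the routes part in the shape that the ring of six reacting atoms takes at the transition state: a chair on one path, a boat on the other.

The forecaster reasoned that a chair would hold the two allyl halves staggered and would let C1 and C5 approach each other easily. The forecaster reasoned that a boat would eclipse those halves and would press C4 and C9 close together. Repulsion between these central positions should raise the boat above the chair. The forecaster argued that a donor on C4 would lower both barriers together and would do nothing special for the boat. The forecaster thought that the same group would narrow the gap somewhat and that the chair path would still have the lower barrier.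

Before we write any energy, a convention: barriers are counted from the reactant at its lowest located minimum; unless something else is named they are given in electronic energy, in the gas phase, at ωB97M-V/def2-TZVP//B3LYP-D3(BJ)/def2-SVP. The blind forecast that the chair path would have the lower barrier holds: the barrier in electronic energy above the reactant at its lowest located minimum at ωB97M-V/def2-TZVP//B3LYP-D3(BJ)/def2-SVP in the gas phase on the chair path, 39.1 kcal/mol, is lower than that on the boat path, 45.5 kcal/mol. The size of the separation comes next: the blind forecast of 5.0 kcal/mol for the gap by which the chair path would lie below the other, both barriers taken in electronic energy above the reactant at its lowest located minimum at ωB97M-V/def2-TZVP//B3LYP-D3(BJ)/def2-SVP in the gas phase, came out 1.4 kcal/mol too small, which counts as a hit.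

Set on the board as one energy difference, the barrier in electronic energy above the reactant at its lowest located minimum at ωB97M-V/def2-TZVP//B3LYP-D3(BJ)/def2-SVP in the gas phase of the boat path lies 6.4 kcal/mol above that of the chair path, and the chair path is favoured over the boat path, of the paths computed. Both sides of the arrow hold the same molecule. In the calculation, the reaction energy in electronic energy between the separate, relaxed molecules of the two sides at ωB97M-V/def2-TZVP//B3LYP-D3(BJ)/def2-SVP in the gas phase on the chair path, 0.0 kcal/mol, and that on the boat path, 0.0 kcal/mol, are about the same.

Now the transition states, and for those we agree on a measure: by bond order is meant the Wiberg bond order in the IAO basis, at B3LYP-D3(BJ)/def2-SVP. We ask first where each saddle point stands along its path: the transition state is central in both paths. The two paths are about the same in the mean share of their change in bond order that the two forming and breaking bonds have made and the synchronicity, all at the transition state. What differs between the two is the split over the two bonds. Take the forming bond on each path: the share of its change in bond order that C5-C1 has made at the boat transition state, 45%, is smaller than that at the chair transition state, 52%. For the breaking bond, the share of its change in bond order that C3-C2 has made at the chair transition state, 48%, is smaller than that at the boat transition state, 54%.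

One last pair for the board: the barrier in electronic energy above the reactant at its lowest located minimum at B3LYP-D3(BJ)/def2-SVP in the gas phase on the chair path, 34.1 kcal/mol, is lower than that on the boat path, 39.7 kcal/mol.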